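Notes to self on one cycloaddition step, `[CH:3]#[N+:1][O-:2].COC(=O)[C:9](F)=[CH2:6]>>COC(=O)[C@:9]1(F)[CH:3]=[N:1][O:2][CH2:6]1`. Start with what the drawing shows. The three-atom partner `[CH:3]#[N+:1][O-:2]` is a chain C3, N1, O2: C3 carries one hydrogen, N1 has the formal positive charge, O2 the formal negative one. The alkene `COC(=O)[C:9](F)=[CH2:6]` has an unsubstituted methylene end, C6, and a carbon C9 that bears both a fluorine and the methyl ester group. In the product `COC(=O)[C@:9]1(F)[CH:3]=[N:1][O:2][CH2:6]1` the carbon end of the chain is joined to the substituted carbon: C3-C9 forms. The oxygen end goes to the methylene carbon: O2-C6 forms. That closes a five-membered ring in the drawn product. C9 ends up with four different neighbours and is drawn as a stereocentre. As drawn, C3-N1 drops to a double bond and C9-C6 drops to a single bond.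

At the saddle point the reacting atoms form a ring of five atoms, and the ester carbonyl group is s-cis to the reacting C9-C6 double bond. The saddle point and the minima on both sides were optimised at B3LYP-D3(BJ)/def2-SVP in the gas phase; every other level is a single point on those geometries.

Questions to keep open. How high is the barrier at the geometry's own level? What does each of the other levels give for the same step? Which way, and by how much, does each one shift the number?

Convention before any energy: energies are given in electronic energy at B3LYP-D3(BJ)/def2-SVP in the gas phase, unless something else is named, and a barrier is counted from the separated molecules.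

For the climb from the two free partners to the saddle point, the barrier in electronic energy above the separated molecules in the gas phase, always with the saddle point and the minima on both sides as optimised at B3LYP-D3(BJ)/def2-SVP, comes to 12.6 kcal/mol at B3LYP-D3(BJ)/def2-SVP, 17.9 kcal/mol at B3LYP/def2-SVP, 14.6 kcal/mol at B3LYP-D3(BJ)/def2-TZVP and 19.0 kcal/mol at M06-2X/def2-TZVP.

Reaction energies, same order of levels. The geometry's own level gives a -38.2 kcal/mol reaction energy in electronic energy between the separate, relaxed molecules of the two sides at B3LYP-D3(BJ)/def2-SVP in the gas phase. Next comes a -33.7 kcal/mol reaction energy in electronic energy between the separate, relaxed molecules of the two sides at B3LYP/def2-SVP//B3LYP-D3(BJ)/def2-SVP in the gas phase. Then there is a -35.2 kcal/mol reaction energy in electronic energy between the separate, relaxed molecules of the two sides at B3LYP-D3(BJ)/def2-TZVP//B3LYP-D3(BJ)/def2-SVP in the gas phase. The remaining single point yields a -41.8 kcal/mol reaction energy in electronic energy between the separate, relaxed molecules of the two sides at M06-2X/def2-TZVP//B3LYP-D3(BJ)/def2-SVP in the gas phase.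

Now the shifts of the barrier against the geometry's own level, again in that order. In electronic energy in the gas phase, the change from B3LYP-D3(BJ)/def2-SVP to B3LYP/def2-SVP//B3LYP-D3(BJ)/def2-SVP raises the barrier, counted from the separated molecules, by 5.3 kcal/mol. In electronic energy in the gas phase, the change from B3LYP-D3(BJ)/def2-SVP to B3LYP-D3(BJ)/def2-TZVP//B3LYP-D3(BJ)/def2-SVP raises the barrier, counted from the separated molecules, by 2.0 kcal/mol. In electronic energy in the gas phase, the change from B3LYP-D3(BJ)/def2-SVP to M06-2X/def2-TZVP//B3LYP-D3(BJ)/def2-SVP raises the barrier, counted from the separated molecules, by 6.5 kcal/mol.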